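`COC(=O)[c:2]1c(=O)o[cH:5][cH:9][cH:7]1.CO[CH:3]=[CH2:1]`

Start with the bonds to be made and broken among C1, C2, C3, C5, C7 and C9, as drawn: `COC(=O)[c:2]1c(=O)o[cH:5][cH:9][cH:7]1.CO[CH:3]=[CH2:1]>>COC(=O)[C@@:2]12C(=O)O[C@@H:5]([CH:9]=[CH:7]1)[CH2:1][C@H:3]2OC`. The step drawn here, read from left to right, is a Diels-Alder reaction of a 2-pyrone with an alkene.

One partner is `COC(=O)[c:2]1[cH:7][cH:9][cH:5]oc1=O`, a six-membered ring of five carbons and one oxygen. The ring oxygen is bonded to C5 and to the lactone carbonyl carbon, that carbonyl carbon is bonded to C2, C2 to C7, C7 to C9, and C9 to C5. C2 carries the methyl ester group, and C5, C7 and C9 carry one hydrogen each. The other partner is `[CH2:1]=[CH:3]OC`, methyl vinyl ether: C3 bears the methoxy group and one hydrogen, and C1 is the methylene end of the double bond.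

C2-C3 forms and C5-C1 forms. Write the pyrone ring with double bonds at C2-C7 and C9-C5. C2-C7 drops to a single bond, and C9-C5 drops to a single bond. C7-C9 rises to a double bond. C3-C1 drops to a single bond. No link between two atoms is lost altogether, and the two partners become one molecule, `COC(=O)[C@@]12C=C[C@@H](C[C@H]1OC)OC2=O`.

That product is a bridged bicycle with C2 and C5 as its bridgeheads. Three two-atom bridges join them: C7 and C9; C3 and C1; and the carbonyl carbon with the ring oxygen. C2 now has four carbon neighbours, one of them the ester carbon. The methoxy group on C3 stands on the carbon next to C2, and C1 is a methylene carbon between C3 and C5. The product is drawn with defined stereocentres at C2, C3 and C5.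

One set of geometries, optimised at B3LYP-D3(BJ)/def2-SVP, serves both levels; reaction energies are differences between the separate, relaxed molecules of the two sides; the comparison is of electronic energies in the gas phase. The reaction energy of this step is -22.5 kcal/mol at B3LYP-D3(BJ)/def2-SVP, -27.9 kcal/mol at ωB97M-V/def2-TZVP; that is a shift of -5.4 kcal/mol. Within the class, over 317 counted steps, the median shift is -5.2 kcal/mol and eight of ten fall between -6.4 kcal/mol and -4.2 kcal/mol; among those counted, this step lies inside that span. Given a further step of the class, the class's rule gives that step's reaction energy at ωB97M-V/def2-TZVP as the one at B3LYP-D3(BJ)/def2-SVP less 5.2 kcal/mol, give or take 1.2 kcal/mol (how far that span reaches from its median); such a margin covers the move from one level to the other and says nothing of the error left at the second. For this step the rule yields -22.5 kcal/mol less 5.2 kcal/mol, that is -27.7 kcal/mol; the value computed at ωB97M-V/def2-TZVP is -27.9 kcal/mol; the two values lie 0.2 kcal/mol apart, inside the margin.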